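`C=[C:1]1NO[CH:5]([NH:7]C)[CH2:3]1`

The bonds of this step change in a ring of four atoms at the saddle point, N7, C1, C3 and C5, and the step as drawn is `C=[C:1]1NO[CH:5]([NH:7]C)[CH2:3]1>>C=[C:1](NO[CH:5]=[CH2:3])[NH:7]C`. A carbon-nitrogen bond forms, a carbon-carbon bond breaks, a carbon-nitrogen bond breaks and a carbon-carbon single bond becomes a double bond: this step and the other members of its class, steps that start from one molecule, taken from two public data sets and computed anew, share this pattern of bonds. For the class it counts which bonds change and which of them share an atom, nothing else in the molecule; no member has more than 10 non-hydrogen atoms. The reactant is a five-membered ring of C1, C3, C5, one oxygen and one nitrogen, with the oxygen and the nitrogen bonded to each other. The ring nitrogen carries a hydrogen and is bonded to C1. C1 is a ring carbon with a double bond out of the ring to a terminal methylene group. C3 is the ring methylene between C1 and C5. C5 carries one hydrogen, the ring oxygen and a nitrogen outside the ring, N7, which itself carries a hydrogen and a methyl group. Three bonds separate N7 from C1, through C5 and C3. In the step, N7-C1 forms, C1-C3 breaks, N7-C5 breaks and C5-C3 rises to a double bond. The product is an open chain: C1 now bears the methylene group, the methylamino nitrogen N7 and the former ring nitrogen, and the oxygen bears a vinyl group made of C5 and C3. Measured from the minimum at the reactant end of the path, the two barriers share one level, B3LYP-D3(BJ)/def2-SVP in the gas phase, which also gave geometries and harmonic frequencies; in this class one molecule passes through the saddle point. To the electronic barrier is added the change in zero-point energy, the energy that a molecule's vibrations keep even at absolute zero. With zero-point energy the barrier of this step reads 84.9 kcal/mol, in electronic energy 87.5 kcal/mol: they differ by the correction, -2.6 kcal/mol. Over 387 counted steps of the class: a median correction of -2.6 kcal/mol, -3.4 kcal/mol to -1.6 kcal/mol for four in five; this step's correction lies inside that range. With only the electronic barrier of a further step in hand: take off 2.6 kcal/mol, keep 1.0 kcal/mol as margin; at least four of five counted steps lay inside. Here: 84.9 kcal/mol with the median correction, 84.9 kcal/mol by the calculation: 0.0 kcal/mol apart, inside the margin.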